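A: `CC1(C)N=C(N)N=C(N)N1c1ccc(CC[C:5](CCl)=[O:2])cc1.[RuH2:1]<-1<-2(<-[C-]#[O+])<-[P](C)(CC[NH:6]2CC[P]1(C)C)C>>CC1(C)N=C(N)N=C(N)N1c1ccc(CC[C@@H:5](CCl)[O-:2])cc1.[RuH+:1]<-1<-2(<-[P](CC[NH:6]2CC[P]1(C)C)(C)C)<-[C-]#[O+]`. By the drawing, C5-H1 forms, and Ru1-H1 breaks.

B: The step is the shift of a hydride from a pincer complex of ruthenium to a carbonyl group, as far as the ion pair.

A: What sits on the metal?

B: In the starting complex Ru1 carries carbon monoxide and an amine pincer with two dimethylphosphino arms. Ru1 also carries H1 and another hydride, and H6 sits on N6, the nitrogen at the centre of the pincer.

A: How do I read the ligands in the drawing?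

B: Arrows in the drawing mark ligands that give both electrons of the bond. Both geometries and energies were taken from OrbMol v2, a neural network potential. Now look at the other partner.

A: It is a ketone. C5 carries O2 and a chloromethyl group, and a chain leads from C5 to a benzene ring that bears a diamino dihydrotriazine ring.

B: In the product, C5 is a stereocentre holding the former H1, O2, the chloromethyl group and that chain. O2 carries a negative charge and the ruthenium complex a positive one.

A: How do the partners meet?

B: At the start the two molecules form a single complex.

A: And at the saddle point, where is H1?

B: At the top C5-H1 stands at 1.64 Å, and Ru1-H1 is 1.78 Å at the top. At the top the angle Ru1-H1-C5 comes to 140°. O2-C5 reads 1.24 Å at the top.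

A: Does the N6-H6 unit take part?

B: N6-H6 is 1.03 Å at the top, and O2···H6 is 2.00 Å at the top. At the top the angle N6-H6-O2 comes to 142°. Ru1-N6 measures 2.19 Å at the top.

A: Where do H1 and H6 stand once the step is done?

B: At the end H1 still bridges to Ru1, though no bond is drawn. At the end H6 is still on N6 and holds O2, and the two ions lie together as a pair.

A: Which distances go with those two ends?

B: No bond lengths are given for the start and the end, as too few were checked.

A: And the energies?

B: OrbMol v2 was fitted to ωB97M-V/def2-TZVPD; a small network trained at that level on similar steps corrected the electronic energies. The electronic energies hold no zero-point energy, and a hydrogen moves in this step. Numbers mean gas-phase electronic energy, measured from the starting form. The step takes a climb of 5.5 kcal/mol to the saddle point. The barrier starts from one conformer and arrangement of the partners, and a lower one is not ruled out.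

A: And the balance of the step?

B: The end lies 1.8 kcal/mol above the start, and the profile gives 3.7 kcal/mol for the reverse step.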